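Start from the drawing: `[C:7]1([c:10]2[n:9](-[c:6]3[c:3]([O:5]C)ccc[cH:4]3)[n:2]cn2)[C@@H](c2cc(Cl)c(Cl)cc2)n2c(N[C:1]=1C)ccn2`. A student asks: how does the methoxyphenyl ring get past the triazole, and what does that passage cost? Walk in from the methyl group on C1. C1 is doubly bonded to C7 in a six-membered ring, which also holds a nitrogen bearing hydrogen, a carbon carrying a dichlorophenyl group, and the fusion to a pyrazole. C7 bonds to C10 of the triazole, N9 of that triazole bonds to C6 of the methoxyphenyl ring, and N9-C6 is the moving part. The motion is the passage of two joined aromatic rings through one plane. Of the four atoms beside the axis, C3 bears a methoxy group, C4 bears a hydrogen, C10 bears an alkene or imine carbon and N2 is bare. The origin of energies and coordinates is OrbMol v2 (a neural network potential).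

A forecaster studied the drawing and reasoned it through. At the outset the two rings were pictured as strongly twisted yet short of perpendicular, with the fully substituted C7 on C10 and the methoxy group on C3 outweighing the conjugation that favours flattening. The forecaster judged this passage the easier of the two for crowding, since the large group on C10 met only H4 and avoided the methoxy oxygen. The main cost was still placed in the contact between H4 and C7, with the bicycle standing roughly perpendicular to the triazole, and the outward splay of the five-membered ring and opening angles at C10, N9 and C6 were counted on to ease it. On the other side, N2 carried no hydrogen and offered little bulk, but the forecaster charged some energy to repulsion between the lone pairs on N2 and O5. The methoxy methyl was expected to stay in the aryl plane, pointing away from the triazole. Regained conjugation was thought to offset a little of the total, and the forecaster settled on a moderate barrier.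

Now the calculation. The potential was trained to match ωB97M-V with def2-TZVPD. At the top C10 faces C4 and N2 faces C3. The angle between the two ring planes moves from about 65° through 3° at the top to about 60°. The guess of 65° for the twist at the start met the computed value. The torsion C10-N9-C6-C3 measures 176° at the top. N9-C6 is 1.42 Å at the outset, 1.44 Å at the top and 1.42 Å at the finish. The angle N9-C6-C3 reads 123° at the top, against 120° at the outset and 119° at the finish. Then come the contacts. Where C10 passes C4, C7···H4 closes to 2.27 Å at the top. Where N2 passes C3, the nearest approach is N2···O5 at 2.57 Å. The group joined through C10-C7 turns as well. Barriers count from the starting minimum, as gas-phase electronic energy. The passage demands a barrier of 11.3 kcal/mol. The path was followed from a single initial conformer. The end minus the start is 0.3 kcal/mol, too little to call one the lower. The guess for the barrier, 9.0 kcal/mol, proved 2.3 kcal/mol too low. The passage with C10 facing C3 was not computed.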